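Both reactions add an aldehyde carbon-hydrogen bond to ethene. In `NC(O)(O)[CH:7]=O.[CH2:4]=[CH2:8]>>NC(O)(O)[C:7](=O)[CH2:8][CH3:4]` the aldehyde is `NC(O)(O)C=O`, and in `[CH2:4]=[CH2:8].O=[CH2:7]>>O=[CH:7][CH2:8][CH3:4]` it is `[CH2:7]=O`. In each case C7 bears the carbonyl oxygen and the hydrogen H7. C7-H7 breaks, C4-H7 forms and C8-C7 forms, while C8-C4 drops to a single bond. The four reacting atoms make up a four-membered ring at the saddle point. The one change sits directly on C7, an atom that gives up one bond and receives another. There the amino(dihydroxy)methyl group stands in one member and a plain hydrogen in the other. The carbon attached to C7 carries one nitrogen and two oxygen atoms.

The forecaster reasoned that these three heteroatoms pull electron density away from C7, and that this would ease bonding from C8. It thought that the hydroxyl groups could stabilise a carbonyl oxygen growing negative at the saddle point. The forecaster argued that the neighbouring carbon would also spread out radical character arising on C7, probably mistakenly, since that carbon is saturated and offers no conjugation, at most weak hyperconjugation. It expected the size of the group to count for little against these effects.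

For the energies a convention is needed: what follows is electronic energy at B3LYP-D3/TZVP in the gas phase wherever nothing else is named, with each barrier counted from the separate reactants, each as the data set optimised it on its own. The energies are the RGD1 data set's own, at B3LYP-D3/TZVP; the set assigned each saddle point to its reaction with a trained classifier and reports no path followed from any of them at a DFT level; bond orders and charges are ours, at B3LYP-D3(BJ)/def2-SVP on the data set's geometries. On the two barriers: the blind forecast that the amino(dihydroxy)methyl member would have the lower barrier does not hold: the barrier in electronic energy at B3LYP-D3/TZVP in the gas phase (above the separate reactants, each as the data set optimised it on its own) for the hydrogen member, 47.0 kcal/mol, and that for the amino(dihydroxy)methyl member, 47.6 kcal/mol, are about the same. As a difference between the members, the calculation gives that the barrier in electronic energy at B3LYP-D3/TZVP in the gas phase (above the separate reactants, each as the data set optimised it on its own) of the amino(dihydroxy)methyl member and that of the hydrogen member lie 0.6 kcal/mol apart, which counts as about the same.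

The transition states are compared through bond orders, and the bond orders are of Wiberg's kind, in the IAO basis, at B3LYP-D3(BJ)/def2-SVP on the data set's geometries. The changed group stands on C7. The bond to ask about next is C7-H7, where the calculation finds that the share of its change in bond order that C7-H7 has made at the transition state of the amino(dihydroxy)methyl member, 25%, is smaller than that at the transition state of the hydrogen member, 34%. The same hydrogen is received by C4, and here the share of its change in bond order that C4-H7 has made at the transition state of the hydrogen member, 26%, is larger than that at the transition state of the amino(dihydroxy)methyl member, 19%. For the carbon-carbon bond made at C7, and for the average over the three bonds, the two members are about the same in the mean share of their change in bond order that the three forming and breaking bonds have made and the share of its change in bond order that C8-C7 has made, all at the transition state. Within each member the calculation places the bonds as follows: C8-C7 is further along than C7-H7 at the transition state of the amino(dihydroxy)methyl member, and at the transition state of the amino(dihydroxy)methyl member, C8-C7 is further along than C4-H7. Likewise, at the transition state of the hydrogen member, C8-C7 is further along than C7-H7, and at the transition state of the hydrogen member, C8-C7 is further along than C4-H7. On how evenly the bonds change, the synchronicity at the transition state of the hydrogen member, 0.74, is larger than that at the transition state of the amino(dihydroxy)methyl member, 0.60. For the product side the calculation gives that the reaction energy in electronic energy at B3LYP-D3/TZVP in the gas phase (between the molecules of the two sides, each as the data set optimised it on its own) for the hydrogen member, -33.0 kcal/mol, is lower than that for the amino(dihydroxy)methyl member, -29.8 kcal/mol.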